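`C=[C:7]=[N:2]C.O=[N:8][OH:5]`

Let me take stock of the bonds. N2-N8 forms. C7-O5 forms. O5-N8 breaks. The drawn double bond N2-C7 drops to a single bond.

I start from `C=[C:7]=[N:2]C` and `O=[N:8][OH:5]`. In the one molecule C7 is the middle carbon, double-bonded to a methylene end on one side and to N2 on the other, and N2 carries a methyl group. In the other molecule N8 holds a double-bonded oxygen and the hydroxyl oxygen O5. The product is `C=[C:7]([N:2](C)[N:8]=O)[OH:5]`. I read it atom by atom. The hydroxyl group now stands on C7. The nitroso group now stands on N2. The carbon-carbon double bond is still there. So one molecule is split across N2-C7 of the other. At the saddle point the reacting atoms N2, C7, O5 and N8 make a ring of four atoms. I commit to that and move on.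

The geometries were optimised at B3LYP-D3(BJ)/def2-SVP in the gas phase. Every other level is a single point on them.

Now I need energies, and a convention comes with them: unless something else is named, an energy here is an electronic energy at B3LYP-D3(BJ)/def2-SVP in the gas phase, and a barrier is counted from the separated molecules.

My questions are plain. How high is the barrier? How much does the number move when the level changes?

Shifts come ahead of absolute values. I begin with the dispersion term: at B3LYP-D3(BJ)/def2-SVP, in electronic energy, the D3(BJ) dispersion term lowers the barrier, counted from the separated molecules, by 4.4 kcal/mol. Next I go to the other named level: in electronic energy in the gas phase, the change from B3LYP-D3(BJ)/def2-SVP to M06-2X/def2-TZVP//B3LYP-D3(BJ)/def2-SVP raises the barrier, counted from the separated molecules, by 12.2 kcal/mol.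

Now the barriers themselves, in the same order of levels. For the geometry's own level the calculation gives a barrier of 27.7 kcal/mol in electronic energy above the separated molecules at B3LYP-D3(BJ)/def2-SVP in the gas phase. With the dispersion term left out, the calculation gives a barrier of 32.1 kcal/mol in electronic energy above the separated molecules at B3LYP/def2-SVP//B3LYP-D3(BJ)/def2-SVP in the gas phase. For the remaining level the calculation gives a barrier of 39.8 kcal/mol in electronic energy above the separated molecules at M06-2X/def2-TZVP//B3LYP-D3(BJ)/def2-SVP in the gas phase.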